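What is the barrier of the step `[CH2:1]=[NH+:4][CH2-:3].CCO[C:2](C)=[CH2:9]>>CCO[C@:2]1(C)[CH2:3][NH:4][CH2:1][CH2:9]1`, and how does the quoted number depend on the way it is obtained? Start with the structures. In `[CH2:9]=[C:2](C)OCC`, C2 carries a methyl group and an ethoxy group and is doubly bonded to the methylene carbon C9. In `[CH2:1]=[NH+:4][CH2-:3]`, N4 bears one hydrogen and the positive charge; it stands between the methylene end C1, to which it is doubly bonded, and C3, which bears the negative charge. The new bonds C1-C9 and C3-C2 form, so a ring of C1, C9, C2, C3 and N4 closes. C1-N4 and C9-C2 each drop to a single bond. As drawn, from left to right, this step is a 1,3-dipolar cycloaddition of an azomethine ylide to an alkene.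

The forecaster reasoned that the parent ylide was among the most reactive dipoles. It expected the ethoxy oxygen to raise the alkene's unoccupied orbital and to weaken the main interaction with the dipole. It expected the methyl group on C2 to add a further hindrance to bonding there. The forecaster concluded that these effects should nudge the barrier upward, and that the ylide's own reactivity should keep it in bounds. For the reaction energy, the forecaster reasoned that two pi bonds were traded for two new single bonds. It expected the dipole's loss of charge separation to add to that drive. It expected the new quaternary centre and the lost conjugation of the oxygen lone pair to offset part of it.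

Now the energies. A convention comes with them: unless something else is named, an energy here is an electronic energy at ωB97M-V/def2-TZVP on geometries from B3LYP-D3(BJ)/def2-SVP in the gas phase and a barrier is counted from the separated molecules. The saddle point on this path is the endo one, and its reacting atoms form a ring of five atoms. Endo and exo go by the alkene's methyl group here, and not by its ether group. For this saddle point the calculation puts a 7.6 kcal/mol barrier in electronic energy above the separated molecules at ωB97M-V/def2-TZVP//B3LYP-D3(BJ)/def2-SVP in the gas phase. The blind forecast of 7.0 kcal/mol for the barrier in electronic energy above the separated molecules at ωB97M-V/def2-TZVP//B3LYP-D3(BJ)/def2-SVP in the gas phase came out 0.6 kcal/mol too low, which counts as a hit.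

The next question is the method. Level after level on the same structures (the saddle point and the minima on both sides, from B3LYP-D3(BJ)/def2-SVP), the barrier in electronic energy above the separated molecules in the gas phase reads 4.8 kcal/mol at B3LYP-D3(BJ)/def2-SVP, 6.0 kcal/mol at M06-2X/6-311+G(d,p), 3.8 kcal/mol at PBE0-D3(BJ)/def2-SVP, 6.0 kcal/mol at PBE0-D3(BJ)/def2-TZVP and 7.6 kcal/mol at ωB97M-V/def2-TZVP. Set against the geometry's own level, in electronic energy in the gas phase, the change from B3LYP-D3(BJ)/def2-SVP to M06-2X/6-311+G(d,p)//B3LYP-D3(BJ)/def2-SVP raises the barrier, counted from the separated molecules, by 1.2 kcal/mol. Next, in electronic energy in the gas phase, the change from B3LYP-D3(BJ)/def2-SVP to PBE0-D3(BJ)/def2-TZVP//B3LYP-D3(BJ)/def2-SVP raises the barrier, counted from the separated molecules, by 1.2 kcal/mol.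

The medium comes last, with four continuum treatments at hand. At B3LYP-D3(BJ)/def2-SVP, in electronic energy, a conductor-like polarizable continuum model of acetonitrile in place of the gas phase raises the barrier, counted from the separated molecules, by 1.6 kcal/mol, and at B3LYP-D3(BJ)/def2-SVP, in electronic energy, the SMD (solvation model based on density) continuum model of acetonitrile in place of the gas phase raises the barrier, counted from the separated molecules, by 1.4 kcal/mol. The other solvent comes next. At B3LYP-D3(BJ)/def2-SVP, in electronic energy, a conductor-like polarizable continuum model of toluene in place of the gas phase moves the barrier, counted from the separated molecules, by 1.0 kcal/mol: the two values count as about the same, and at B3LYP-D3(BJ)/def2-SVP, in electronic energy, the SMD (solvation model based on density) continuum model of toluene in place of the gas phase moves the barrier, counted from the separated molecules, by 0.7 kcal/mol: the two values count as about the same.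

Where does the step lead? The path ends on a -52.2 kcal/mol reaction energy in electronic energy between the minima at the two ends of the path at B3LYP-D3(BJ)/def2-SVP in the gas phase. The same path shows a -61.5 kcal/mol reaction energy in electronic energy between the minima at the two ends of the path at ωB97M-V/def2-TZVP//B3LYP-D3(BJ)/def2-SVP in the gas phase. The calculation also yields a -67.5 kcal/mol reaction energy in electronic energy between the separate, relaxed molecules of the two sides at ωB97M-V/def2-TZVP//B3LYP-D3(BJ)/def2-SVP in the gas phase. The blind forecast of -52.0 kcal/mol for the reaction energy in electronic energy between the separate, relaxed molecules of the two sides at ωB97M-V/def2-TZVP//B3LYP-D3(BJ)/def2-SVP in the gas phase came out 15.5 kcal/mol too high.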